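What could the forecaster see, and what could it not? It had the drawn structures. The reactant `C[C:2]1=[C:5](c2cccnc2)[CH2:7][S:1](=O)(=O)[CH2:8]1` is a five-membered ring holding one sulfur atom with its two oxygens. In that ring S1 stands between C7 and C8, C2 carries a methyl group, and C5 carries a pyridine ring. The products are `[CH2:8]=[C:2](C)[C:5](=[CH2:7])c1cccnc1` and `O=[S:1]=O`. The forecaster also had the list of bonds that change: C7-S1 and C8-S1 break, C7-C5 and C2-C8 each rise to a double bond, and C5-C2 drops to a single bond. It had no energy, no length and no bond order from the calculation.

From this the forecaster reasoned that both bonds to sulfur would lengthen in a single event while the ring double bond moved outward. It argued that those two bonds would have to be largely broken before the pi system reorganised. It thought that a six-electron pericyclic arrangement would keep the climb from being prohibitive. The methyl and pyridine groups were expected to help modestly by stabilising the developing diene. The forecaster concluded that the barrier should sit a little below that of the bare parent ring. It expected C7-S1 to stretch further than C8-S1 because partial pi character toward C7 should be better delocalised beside the pyridine ring. The forecaster judged that the bonds to sulfur would be substantially broken and the new double bonds only partly formed. The transition state should therefore be central.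

Each of these claims needs its own evidence, and the first question is what kind of path this is. The path has a single stage. Its saddle point has a single imaginary frequency of 302i cm-1. Do both bonds to sulfur take part in that motion? Of the stretching of the two breaking bonds in the imaginary mode, C7-S1 makes up 50%, and of the stretching of the two breaking bonds in the imaginary mode, C8-S1 makes up 50%.

Next come the distances, which need a starting value. The ring has C7-S1 measuring 1.83 Å at the reactant end of the path and C8-S1 measuring 1.83 Å. How far has the first of these bonds stretched at the saddle point? The optimised structure has C7-S1 measuring 2.41 Å at the transition state. The forecast of 2.50 Å for C7-S1 came out 0.09 Å too long, which counts as a hit. The same question applies to the other bond, where the calculation locates C8-S1 measuring 2.18 Å. The forecast of 2.35 Å for C8-S1 came out 0.17 Å too long.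

A distance leaves open how much bonding remains, and a sceptic wants that answered separately. Bond orders are Wiberg bond orders in the IAO basis and charges are IAO charges, at B3LYP-D3(BJ)/def2-SVP. Charge comes first. For sulfur the comparison is 1.92 e on S1 at the reactant end of the path against 1.52 e on S1 at the transition state. One carbon end has -0.44 e on C7 at the reactant end of the path beside -0.30 e on C7 at the transition state. The other has -0.45 e on C8 at the reactant end of the path beside -0.35 e on C8 at the transition state.

What remains of the bonds themselves? The calculation finds C7-S1 with a bond order of 0.30 and C8-S1 with a bond order of 0.43. The ring carbons answer with C7-C5 with a bond order of 1.40, C2-C8 with a bond order of 1.31 and C5-C2 with a bond order of 1.41. Measured as progress, C7-S1 has covered 61% of the way to its product bond order, and C8-S1 has covered 48% of the way to its product bond order. The two breaking bonds have made 54% of their change in bond order on average. As to its place on the path, the blind forecast that the transition state would be central holds: the transition state is central.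

Last comes the question of energy, and any energy needs its convention stated. Unless something else is named, an energy here is an electronic energy at ωB97M-V/def2-TZVP on geometries from B3LYP-D3(BJ)/def2-SVP in the gas phase, and a barrier is counted from the minimum at the reactant end of the path. The step as a whole carries a 15.9 kcal/mol reaction energy in electronic energy between the minima at the two ends of the path at ωB97M-V/def2-TZVP//B3LYP-D3(BJ)/def2-SVP in the gas phase. What does a surrounding continuum do to the climb? Going from the gas phase to the SMD (solvation model based on density) continuum model of toluene at B3LYP-D3(BJ)/def2-SVP, in electronic energy, raises the barrier, counted from the reactant at its lowest located minimum, by 1.7 kcal/mol. For the other medium, going from the gas phase to the SMD (solvation model based on density) continuum model of acetonitrile at B3LYP-D3(BJ)/def2-SVP, in electronic energy, raises the barrier, counted from the reactant at its lowest located minimum, by 2.8 kcal/mol. How high, then, is the barrier, and how much does that answer depend on the method? The barrier in electronic energy above the minimum at the reactant end of the path in the gas phase, always with the saddle point and the minima on both sides as optimised at B3LYP-D3(BJ)/def2-SVP, comes to 20.6 kcal/mol at B3LYP-D3(BJ)/def2-SVP, 25.2 kcal/mol at B3LYP/6-31G(d), 29.3 kcal/mol at M06-2X/6-311+G(d,p), 33.5 kcal/mol at M06-2X/def2-TZVP and 35.0 kcal/mol at ωB97M-V/def2-TZVP. The blind forecast of 33.0 kcal/mol for the barrier in electronic energy above the minimum at the reactant end of the path at ωB97M-V/def2-TZVP//B3LYP-D3(BJ)/def2-SVP in the gas phase came out 2.0 kcal/mol too low, which counts as a hit.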